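`C/[N:1]=[C:6](\C1CC1)[N-:4][N+:3]#[C:9]C1CC1`

A: The bond to be made is C9-N1: `C/[N:1]=[C:6](\C1CC1)[N-:4][N+:3]#[C:9]C1CC1>>C[n:1]1[c:6](C2CC2)[n:4][n:3][c:9]1C1CC1`. The drawing shows no bond that has to be broken.
B: What is this step called?
A: As drawn, from left to right, this step is a ring closure of an N-imidoyl nitrile imine to a 4H-1,2,4-triazole.
B: What is bonded to what on the left side?
A: N1 carries the methyl group and a double bond to C6. C6 and C9 each carry a cyclopropyl group. C6 is joined to N4, N4 to N3, and N3 to C9. N4 bears the negative formal charge and N3 the positive one. C9-N3 is drawn as a triple bond.
B: So what does the new bond do to that chain?
A: C9 and N1 stand at its two ends, so C9-N1 closes a ring. The product, `C[n:1]1[c:6](C2CC2)[n:4][n:3][c:9]1C1CC1`, holds a five-membered ring. In it N1 is bonded to C6, to C9 and to the methyl group, and N3 is bonded to N4 and C9.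
B: And the other drawn bonds along the chain?
A: N4-C6 rises to a double bond, C6-N1 drops to a single bond, and C9-N3 drops to a double bond. The methyl group and the two cyclopropyl groups stay on the atoms that carry them on the left.
B: Then we need the terms for the numbers.
A: Unless something else is named, barriers are counted from the minimum at the reactant end of the path and given in electronic energy, in the gas phase, at B3LYP-D3(BJ)/def2-SVP. By bond order is meant the Wiberg bond order in the IAO basis.
B: Where does the transition state lie?
A: The transition state is reached at 13% of the stretch of the path in which the bonds change.
B: How far has the bond change come there?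
A: Judged by how far the bond change has come at the transition state, 10% (under 40% early, over 60% late), the transition state is early; the per cent of the stretch says where it lies on the way, which is another measure.
B: What do C9 and N1 show at that point?
A: 13% into the stretch of the path in which the bonds change, the electronic energy at B3LYP-D3(BJ)/def2-SVP in the gas phase stands at 4.0 kcal/mol above the minimum at the reactant end of the path; C9-N1 is 2.50 Å long (bond order 0.17).
B: How high is the barrier?
A: The calculation finds a barrier of 4.0 kcal/mol above the minimum at the reactant end of the path, in electronic energy at B3LYP-D3(BJ)/def2-SVP in the gas phase. Beside it stands a barrier of 2.4 kcal/mol above the minimum at the reactant end of the path, in electronic energy at ωB97M-V/def2-TZVP//B3LYP-D3(BJ)/def2-SVP in the gas phase.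
B: At which point does C9-N1 reach the midpoint of its change?
A: C9-N1 is half changed at 56% of the stretch of the path in which the bonds change. Along the path the bonds change in one stage.
B: What do C9 and N1 show at the far side of the stretch?
A: 99% into the stretch of the path in which the bonds change, the electronic energy at B3LYP-D3(BJ)/def2-SVP in the gas phase stands at 41.5 kcal/mol below the minimum at the reactant end of the path; C9-N1 is 1.46 Å long (bond order 1.12). From the point at 99% of that stretch the energy has 14.5 kcal/mol yet to fall to the minimum at the product end of the path. In the calculation the step has a -56.0 kcal/mol reaction energy between the minima at the two ends of the path, in electronic energy at B3LYP-D3(BJ)/def2-SVP in the gas phase. With the geometries unchanged, a better level, ωB97M-V/def2-TZVP, gives this step a reaction energy of -63.6 kcal/mol.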